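Which bonds have to be made and broken, by their atom labels, in `CC1(C)[N:5]([CH3:9])[CH2:7]1>>CC1(C)[N+:5]([CH2-:9])=[CH:7]1.[H][H]`?

The steps of one class all share one pattern of changing bonds between the same elements; in this step a hydrogen-hydrogen bond forms, two carbon-hydrogen bonds break and a carbon-nitrogen single bond becomes a double bond; the members are steps that start from one molecule, taken from two public data sets and computed anew. In the steps of one class the same bonds change and the same ones share an atom; the members have at most 7 non-hydrogen atoms.

What is the starting molecule? The reactant `[CH3:9][N:5]1[CH2:7]C1(C)C` is a three-membered ring of N5, C7 and a carbon that bears two methyl groups. N5 carries a third substituent, the methyl carbon C9. C7 is a ring methylene carbon, joined to N5 and to the carbon with the two methyl groups. That third ring atom bears no hydrogen.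

Which hydrogens take part? C9 bears three hydrogens, H9 among them. C7 bears two, H7 among them. N5 bears none. H9 and H7 stand on different carbons, each of them bonded to N5.

What happens to these two hydrogens? C9-H9 breaks and C7-H7 breaks. H9-H7 forms between them, and the pair makes up the small product `[H][H]`.

What is new in the other product? The molecule `[CH2-:9][N+:5]1=[CH:7]C1(C)C` has a double bond drawn between N5 and C7, inside the ring. N5 now bears a formal positive charge, C9 is a methylene end with two hydrogens and a formal negative charge, and C7 bears one hydrogen.

B3LYP-D3(BJ)/def2-SVP for energies, geometries and harmonic frequencies alike, an ideal gas at 298.15 K and 1 atm; in this class one molecule passes through the saddle point, and barriers count from the minimum at the reactant end of the path. To the electronic barrier are added the changes in zero-point energy and thermal enthalpy and the entropy term, which is minus the temperature times the change in entropy. This step's barrier is 81.1 kcal/mol in electronic energy and 75.2 kcal/mol in free energy: a correction of -5.9 kcal/mol. The class is counted over 40 steps: their median correction is -5.8 kcal/mol, and four in five of them fall between -6.7 kcal/mol and -4.6 kcal/mol; the step told here lies inside that range. With only the electronic barrier of a further step in hand: take off 5.8 kcal/mol, keep 1.2 kcal/mol as margin; at least four of five counted steps lay inside. Applied here the rule yields 75.3 kcal/mol, the calculation 75.2 kcal/mol; that leaves 0.1 kcal/mol, which is inside the margin. This step's electronic barrier is better taken from ωB97M-V/def2-TZVP, which on the same geometries gives 89.5 kcal/mol.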